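`[N-:7]=[N+:2]=[O:5].C/[CH:8]=[CH:3]\C1CCC1`

Ring to watch: five reacting atoms, in the order O5, N2, N7, C8, C3, closed by C3 back to O5. Written out, the step is `[N-:7]=[N+:2]=[O:5].C/[CH:8]=[CH:3]\C1CCC1>>C[C@@H:8]1[N:7]=[N:2][O:5][C@@H:3]1C1CCC1`. As drawn, from left to right, this step is a 1,3-dipolar cycloaddition of nitrous oxide to an alkene.

Left side: one partner is a three-atom chain, N7, N2, O5, with N2 in the middle. As drawn, N7 carries the formal negative charge, N2 the formal positive one, and O5 has a double bond to N2. The other partner is an open-chain alkene: C3 and C8 are its two double-bonded carbons, C8 carries a methyl group and C3 carries a cyclobutane ring.

Right side: a five-membered ring holding two nitrogens, one oxygen and two carbons, with the methyl group on C8 and the cyclobutane ring on C3. Both formal charges are gone in the drawing. Two bonds form, O5-C3 and N7-C8, and they join the ends of the chain to the two alkene carbons. C3-C8 drops to a single bond, and so does O5-N2. N7-N2 is drawn double on both sides, so the drawing alone says nothing about it. In the drawn product C3 and C8 are both stereocentres.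

Two conventions for these notes. Unless something else is named, barriers are counted from the complex of the two partners and given in electronic energy, in the gas phase, at B3LYP-D3(BJ)/def2-SVP. Bond orders are Wiberg bond orders in the IAO basis and charges are IAO charges.

Pairs to watch: O5 with C3, N7 with C8. 3% into the stretch of the path in which the bonds change, the electronic energy at B3LYP-D3(BJ)/def2-SVP in the gas phase stands at 14.7 kcal/mol above the complex of the two partners; O5-C3 is 2.47 Å long (bond order 0.05), N7-C8 is 2.45 Å long (0.06).

How high is the saddle point that these atoms have to cross? The climb comes out as a barrier that comes to 26.4 kcal/mol above the complex of the two partners, in electronic energy at B3LYP-D3(BJ)/def2-SVP in the gas phase. Beside it stands a barrier that comes to 30.5 kcal/mol above the complex of the two partners, in electronic energy at ωB97M-V/def2-TZVP//B3LYP-D3(BJ)/def2-SVP in the gas phase.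

Where does the transition state lie on the path? The transition state lies at 44% of the stretch of the path in which the bonds change. Judged by how far the bond changes have come, the transition state is early. Along the path the bonds change in one stage.

And what do O5-C3 and N7-C8 look like on the far side of the saddle point? 76% into the stretch of the path in which the bonds change, the electronic energy at B3LYP-D3(BJ)/def2-SVP in the gas phase stands at 15.4 kcal/mol above the complex of the two partners; O5-C3 is 1.84 Å long (bond order 0.63), N7-C8 is 1.68 Å long (0.81). The point at 76% of that stretch is not the path's end: its energy stands 20.1 kcal/mol above the minimum at the product end of the path. The calculation gives a -4.7 kcal/mol reaction energy between the minima at the two ends of the path, in electronic energy at B3LYP-D3(BJ)/def2-SVP in the gas phase.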